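Four atoms react in `C1CO[B:2]([CH2:7][C:9](C2OCCO2)=[O:8])OC1>>C1CO[B:2]([O:8][C:9](C2OCCO2)=[CH2:7])OC1`: B2, C7, C9 and O8. The step drawn here, read from left to right, is a 1,3-shift of boron from carbon to oxygen in an alpha-boryl ketone.

What does each of them bear in the reactant? B2 lies in a six-membered ring, bonded to two ring oxygens, and three carbons complete that ring. The third bond of B2 goes to C7, a methylene carbon that links boron to C9. C9 is the carbonyl carbon: it is double-bonded to O8, and its remaining bond goes to a five-membered ring, at the ring carbon that stands between that ring's two oxygens.

Which bonds change? B2-O8 forms and B2-C7 breaks. C7-C9 rises to a double bond, and C9-O8 drops to a single bond.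

What is new in the product? Boron now bears three oxygens, O8 links B2 to C9, and C7 has become a terminal methylene group.

Counted from the reactant at its lowest located minimum: electronic energies, gas phase, geometries from B3LYP-D3(BJ)/def2-SVP throughout. From B3LYP/def2-SVP to B3LYP-D3(BJ)/def2-SVP this step's barrier goes from 30.9 kcal/mol to 32.1 kcal/mol: by +1.2 kcal/mol. The moves of 88 steps computed alike in its class have the median +0.9 kcal/mol; the middle eight tenths reach from 0.0 kcal/mol to +2.4 kcal/mol: this step lies inside that span. The class's median move, +0.9 kcal/mol, is smaller than the allowance, so it is the allowance that counts; take the barrier at B3LYP/def2-SVP of a next step computed alike and add the median of its class; the barrier at B3LYP-D3(BJ)/def2-SVP should lie within 1.5 kcal/mol of that: eight of ten or more of the steps counted came within the allowance. By themselves this step's two barriers differ by 1.2 kcal/mol; adding the median gives 31.8 kcal/mol and leaves 0.3 kcal/mol: within the allowance. The 88 steps counted include this step.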